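`[NH:1]([c:6]1[cH:8]ccc2c1cncc2)[C:4]([c:3]1c(N)c2c([s:5]1)nc(c(c2)[C@@H](C)O)C)=[O:2]`

Beside the moving bond, the carbon C4 holds the carbonyl oxygen O2 and the thiophene carbon C3, which lies between the ring sulfur S5 and a ring carbon bearing an amino group. The nitrogen N1 holds H1 and C6, a ring carbon of an isoquinoline whose neighbouring carbon C8 bears a hydrogen. Further out, the thiophene ring is fused to a pyridine ring carrying a methyl group and a hydroxyethyl group. The whole molecule is `[NH:1]([c:6]1[cH:8]ccc2c1cncc2)[C:4]([c:3]1c(N)c2c([s:5]1)nc(c(c2)[C@@H](C)O)C)=[O:2]`. No bond forms or breaks: this is a rotation about the carbon-nitrogen bond in an N-aryl amide. On this axis, C4 with O2 and C3 forms one end, and N1 with H1 and C6 forms the other. Behind energies and coordinates stands OrbMol v2, which is a neural network potential. The drawing leaves several questions open. Which group faces O2 at each end of the motion, and where do the groups on N1 point on the way? What happens to the length of C4-N1 during the turn? Do the bonds at N1 stay in one plane? Do the neighbouring bonds N1-C6 and C3-C4 take part? C6 and H1 trade places: C6 is on the side of O2 in the starting form, H1 in the final form. At the top of the barrier the torsion O2-C4-N1-H1 comes to 75°; it is about 170° in the starting form and about 0° in the final form. The dihedral angle O2-C4-N1-C6 reads -60° at the top of the barrier, against about -5° in the starting form and about -150° in the final form. At the top of the barrier C6 and H1 straddle the carbonyl plane and lean toward O2. At the top of the barrier C4-N1 measures 1.45 Å; it is 1.38 Å in the starting form and 1.38 Å in the final form. At the top of the barrier the sum of the three bond angles at N1 comes to about 345°; it is 360° in the starting form and 354° in the final form. The group joined through N1-C6 turns as well: the tilt about N1-C6, counted from flat, reads about 25° at the top of the barrier, against about 30° in the starting form and about 45° in the final form. The twist about C3-C4 (zero when flat) goes from about 10° in the starting form to about 0° at the top of the barrier and to about 15° in the final form. The potential imitates ωB97M-V in def2-TZVPD. What energy does this passage demand? Numbers mean gas-phase electronic energy, counted from the starting minimum, save where noted. The path requires a climb of 10.7 kcal/mol in electronic energy to the saddle point, and thermal corrections give a free energy barrier of 10.1 kcal/mol at 298 K (Grimme's treatment of low modes). The path started from a single initial conformer. The end lies 2.2 kcal/mol above the start in electronic energy, which leaves a barrier of 8.5 kcal/mol in electronic energy for the way back. The free energy of the step at 298 K comes to 2.3 kcal/mol. Just one of the two paths over the top was computed.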